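Student: Which bonds have to be broken and made in `CCO[C:4]1=[CH:1][C@@H:3]2O[C@H:8]1[CH:7]=[CH:9]2>>CCO[C:4]#[CH:1].o1[cH:3][cH:9][cH:7][cH:8]1`?

Tutor: C3-C1 and C8-C4 have to break, and every bond on the product side joins atoms already bonded in the reactant. As drawn, from left to right, this step is a retro-Diels-Alder loss of an alkyne from a 7-oxanorbornadiene to a furan. Start with the reactant, which is bicyclic. Six carbons, C3, C1, C4, C8, C7 and C9, form one ring, and an oxygen atom bridges C3 and C8. These two bridgehead carbons each carry one hydrogen. Between them run two carbon bridges, one with the double bond C4-C1 and one with the double bond C9-C7. C4 carries the ethoxy group through its oxygen, and C1 carries one hydrogen.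

The product side holds two separate molecules. The alkyne `[CH:1]#[C:4]OCC` contains C4 and C1, and C4-C1 rises to a triple bond, with the ethoxy group at the C4 end and the hydrogen at the C1 end. The furan `[cH:7]1[cH:9][cH:3]o[cH:8]1` contains the five-membered ring of the oxygen, C3, C9, C7 and C8, with the oxygen bonded to C3 and C8. In the Kekulé form of that ring, C3-C9 and C7-C8 rise to double bonds, and C9-C7 drops to a single bond.

Electronic energies in the gas phase are used throughout; each reaction energy is taken between the separate, relaxed molecules of the two sides; the geometries come from B3LYP-D3(BJ)/def2-SVP and stay the same at both levels. This step's reaction energy is 18.2 kcal/mol at M06-2X/def2-TZVP and 23.3 kcal/mol at ωB97M-V/def2-TZVP, a shift of +5.1 kcal/mol. Within the class, over 242 counted steps, the shift has its median at +4.5 kcal/mol; +3.7 kcal/mol to +5.5 kcal/mol holds eight of ten; this step, one of those counted, lies inside that span. With a further step of this class in hand, add 4.5 kcal/mol to the value at M06-2X/def2-TZVP, and the result estimates that step's reaction energy at ωB97M-V/def2-TZVP, allowing 1.0 kcal/mol (how far that span reaches from its median); that margin is on the change of level alone. For this step the rule yields 18.2 kcal/mol plus 4.5 kcal/mol, that is 22.7 kcal/mol; at ωB97M-V/def2-TZVP the calculation gives 23.3 kcal/mol; the difference, 0.6 kcal/mol, is inside the margin.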